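The ring in which the bonds change has five atoms at the saddle point of `COC[C:6]#[C:7][CH2:5][O:2][S:9]C(C)(C)C>>COC[C:6](=[C:7]=[CH2:5])[S@@:9](C(C)(C)C)=[O:2]`: C5, O2, S9, C6 and C7. In the reactant, C5 carries O2, O2 carries S9, and S9 bears the tert-butyl group. C5 is also joined to C7, one end of the triple bond, and the methoxymethyl group stands on C6, the other end. Reading the two drawings side by side, C6-S9 forms and C5-O2 breaks. C7-C5 rises to a double bond, O2-S9 rises to a double bond, and C6-C7 drops to a double bond.

As drawn, from left to right, this step is a [2,3]-sigmatropic rearrangement of a propargylic sulfenate to an allenyl sulfoxide.

The saddle point and the minima on both sides were optimised at B3LYP-D3(BJ)/def2-SVP in the gas phase. Each other level in this discussion is a single point on those geometries. Two questions stay open for every level. How high is the barrier? On which side of the reactant does the product lie?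

Energies are given in electronic energy at B3LYP-D3(BJ)/def2-SVP in the gas phase and a barrier is counted from the reactant at its lowest located minimum, unless something else is named. For the step as drawn, the calculation finds a barrier that comes to 17.9 kcal/mol in electronic energy above the reactant at its lowest located minimum at B3LYP-D3(BJ)/def2-SVP in the gas phase. The same pair of minima carries a 1.0 kcal/mol reaction energy in electronic energy between the reactant and the product, each at its lowest located minimum at B3LYP-D3(BJ)/def2-SVP in the gas phase.

The first single point to examine is B3LYP/6-31G(d). For the saddle point, it yields a barrier that comes to 19.8 kcal/mol in electronic energy above the reactant at its lowest located minimum at B3LYP/6-31G(d)//B3LYP-D3(BJ)/def2-SVP in the gas phase. For the two minima, it yields a 1.9 kcal/mol reaction energy in electronic energy between the reactant and the product, each at its lowest located minimum at B3LYP/6-31G(d)//B3LYP-D3(BJ)/def2-SVP in the gas phase. With B3LYP-D3(BJ)/def2-SVP as the reference, B3LYP/6-31G(d)//B3LYP-D3(BJ)/def2-SVP gives a barrier, counted from the reactant at its lowest located minimum, that is 1.9 kcal/mol higher, in electronic energy in the gas phase.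

A different functional and a different basis set come in with M06-2X/6-311+G(d,p). The saddle point now stands at a barrier that comes to 23.4 kcal/mol in electronic energy above the reactant at its lowest located minimum at M06-2X/6-311+G(d,p)//B3LYP-D3(BJ)/def2-SVP in the gas phase. The two minima are linked by a 5.1 kcal/mol reaction energy in electronic energy between the reactant and the product, each at its lowest located minimum at M06-2X/6-311+G(d,p)//B3LYP-D3(BJ)/def2-SVP in the gas phase. With B3LYP-D3(BJ)/def2-SVP as the reference, M06-2X/6-311+G(d,p)//B3LYP-D3(BJ)/def2-SVP gives a barrier, counted from the reactant at its lowest located minimum, that is 5.5 kcal/mol higher, in electronic energy in the gas phase.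

The remaining level is ωB97X-D/def2-TZVP. Its single point on the saddle point yields a barrier that comes to 18.6 kcal/mol in electronic energy above the reactant at its lowest located minimum at ωB97X-D/def2-TZVP//B3LYP-D3(BJ)/def2-SVP in the gas phase. Its single points on the two minima yield a -7.0 kcal/mol reaction energy in electronic energy between the reactant and the product, each at its lowest located minimum at ωB97X-D/def2-TZVP//B3LYP-D3(BJ)/def2-SVP in the gas phase. With B3LYP-D3(BJ)/def2-SVP as the reference, ωB97X-D/def2-TZVP//B3LYP-D3(BJ)/def2-SVP moves the barrier, counted from the reactant at its lowest located minimum, by no more than 0.7 kcal/mol, in electronic energy in the gas phase: the two values count as about the same.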